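`C[C:6](=[O:3])[CH2:2][CH2:7]O.C[C-:4]=[NH2+:5]`

I start with the bonds. C2-C4 forms. C6-C7 forms. O3-H5 forms. C7-C2 breaks. N5-H5 breaks. That makes three bonds made and two bonds given up in one step.

Now the molecules. The ketone is `C[C:6](=[O:3])[CH2:2][CH2:7]O`. C6 is its carbonyl carbon and carries O3, a methyl group and C2. C2 is a methylene, and it is joined to C7, the methylene that bears the hydroxyl group. The partner is `C[C-:4]=[NH2+:5]`. C4 has the formal negative charge, N5 the formal positive charge, and H5 sits on N5.

I read the product next: `[H]/[N:5]=[C:4](\C)[CH2:2][C:6](C)([OH:3])[CH2:7]O`. C7 has left C2 and is now attached to C6. C2 stays on C6 and takes C4 as its new neighbour. H5 has gone over to O3, so a hydroxyl group stands where the carbonyl oxygen was. N5 keeps one hydrogen and its double bond to C4. The carbon chain of the ketone has been rearranged while the partner adds to it.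

The geometries come from B3LYP-D3(BJ)/def2-SVP. Two things are open. How high is the barrier for this step? How does the number differ among the three levels?

I fix the convention: unless something else is named, an energy here is an electronic energy at B3LYP-D3(BJ)/def2-SVP in the gas phase, and a barrier is counted from the separated molecules.

I take the geometry's own level, then the other two by name, and the calculation says that with the saddle point and the minima on both sides kept as optimised at B3LYP-D3(BJ)/def2-SVP, the barrier in electronic energy above the separated molecules in the gas phase comes to 40.2 kcal/mol at B3LYP-D3(BJ)/def2-SVP, 47.7 kcal/mol at M06-2X/def2-TZVP and 49.5 kcal/mol at ωB97M-V/def2-TZVP.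

Now the shifts, in the same order. For the step through this saddle point, going from B3LYP-D3(BJ)/def2-SVP to M06-2X/def2-TZVP//B3LYP-D3(BJ)/def2-SVP, in electronic energy in the gas phase, raises the barrier, counted from the separated molecules, by 7.5 kcal/mol.

For the remaining level, going from B3LYP-D3(BJ)/def2-SVP to ωB97M-V/def2-TZVP//B3LYP-D3(BJ)/def2-SVP, in electronic energy in the gas phase, raises the barrier, counted from the separated molecules, by 9.4 kcal/mol.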